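Question: for the step `C[C:9](O)=[O:5].N[C:1](=O)[C:2](=O)[NH2:3]>>C[C:9](O)([OH:5])[C:1](N)=O.O=[C:2]=[NH:3]`, describe the bond changes, the transition state and the energy profile.

How far has each of the four forming and breaking bonds come at the saddle point, and what does the step cost?

The reactants are the acid `C[C:9](O)=[O:5]` and the diamide `N[C:1](=O)[C:2](=O)[NH2:3]`. In the diamide, C1 and C2 are the two carbonyl carbons, bonded to each other, and each bears an amino group. N3 is the nitrogen on C2, and H3 is one of its hydrogens. In the acid, C9 is the carboxyl carbon, carrying a methyl group and a hydroxyl group, and O5 is its carbonyl oxygen.

The products are `C[C:9](O)([OH:5])[C:1](N)=O` and `O=[C:2]=[NH:3]`. Reading one side against the other gives the list of changes. C9-C1 forms, which places the carbamoyl group on the former carboxyl carbon. O5-H3 forms, so C9 bears two hydroxyl groups in the product. C2-C1 breaks and N3-H3 breaks, which releases C2, its oxygen and N3 as the small second product. C9-O5 drops to a single bond, and C2-N3 rises to a double bond. The atoms C9, C1, C2, N3, H3 and O5 close a ring of six reacting atoms at the transition state.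

The energies are electronic energies at B3LYP-D3/TZVP in the gas phase, each side as the set optimised it, each molecule on its own: the energies and the saddle point come from the RGD1 data set, which assigned the saddle point to this reaction with a trained classifier and reports no path followed from it at a DFT level. Ours are the bond orders (Wiberg, IAO basis) and the IAO charges, at B3LYP-D3(BJ)/def2-SVP on the set's geometries.

What are the four distances in that ring? The optimised saddle point has C9-C1 at 2.18 Å and O5-H3 at 1.08 Å and C2-C1 at 2.16 Å and N3-H3 at 1.45 Å at the transition state.

How far has each bond changed? On the two forming bonds: C9-C1 has made 37% of its change in bond order, and O5-H3 has made 70% of its change in bond order. On the two breaking bonds: C2-C1 has made 65% of its change in bond order, and N3-H3 has made 66% of its change in bond order. Setting the hydrogen's new bond against the carbon-carbon one: at the transition state, C9-C1 is less advanced than O5-H3. The two bonds that only change their order show a bond order of 1.64 for C2-N3 at the transition state and a bond order of 1.27 for C9-O5.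

Which side does the saddle point look like? Overall, on average the four forming and breaking bonds stand at 60% of their change in bond order, and the saddle point is central.

How high is the barrier? The calculation gives a barrier above the separate reactants that comes to 69.1 kcal/mol. Comparing the two sides yields a reaction energy that comes to 15.8 kcal/mol. For the way back there is a reverse barrier of 53.2 kcal/mol above the separate products. A second calculation, at the more reliable ωB97M-V/def2-TZVP//B3LYP-D3(BJ)/def2-SVP and with each molecule at its lowest located minimum, gives this step a forward barrier of 81.0 kcal/mol. That calculation also gives this step a reaction energy of +20.6 kcal/mol.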